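`O=[C:9]1[CH2:1][CH:7]=[C:5](C2CC2)[C@@H:6](c2ccccc2)[O:2]1`

I start with the drawing. The ring has six members: C9, C1, C7, C5, C6 and O2. C6 carries a phenyl ring and one hydrogen, and it is bonded to O2. C5, its neighbour, carries a cyclopropyl group and is double-bonded to C7. C9 carries the carbonyl oxygen and is also bonded to O2. C1 is a methylene group between C9 and C7.

Now I write the step down: `O=[C:9]1[CH2:1][CH:7]=[C:5](C2CC2)[C@@H:6](c2ccccc2)[O:2]1>>O=[C:9]=[O:2].c1ccc(/[CH:6]=[C:5](/C2CC2)[CH:7]=[CH2:1])cc1`.

The step drawn here, read from left to right, is a retro-hetero-Diels-Alder loss of carbon dioxide from a 3,6-dihydro-2-pyranone to a diene.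

I read the bonds off the two sides. Two ring bonds break, C1-C9 and C6-O2. C1-C7 rises to a double bond. C5-C6 rises to a double bond. C7-C5 drops to a single bond. O2-C9 rises to a double bond. C9 departs with O2 and the carbonyl oxygen as carbon dioxide. The four carbons C1, C7, C5 and C6 stay joined in one chain, with the phenyl ring on C6 and the cyclopropyl group on C5.

I fix the geometry next. The saddle point and the minima on both sides were optimised at B3LYP-D3(BJ)/def2-SVP in the gas phase. Every other level is a single point on those geometries. I have two of them: B3LYP/6-31G(d) and ωB97X-D/def2-SVP.

So I have three questions. How high is the barrier at this one saddle point? How far does that number differ from level to level? And where do the two sides of the step lie?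

Unless something else is named, an energy here is an electronic energy at B3LYP-D3(BJ)/def2-SVP in the gas phase, and a barrier is counted from the reactant at its lowest located minimum.

I take the shifts now, one level at a time. In electronic energy in the gas phase, the change from B3LYP-D3(BJ)/def2-SVP to B3LYP/6-31G(d)//B3LYP-D3(BJ)/def2-SVP lowers the barrier, counted from the reactant at its lowest located minimum, by 1.1 kcal/mol. Then I turn to the other single point, where in electronic energy in the gas phase, the change from B3LYP-D3(BJ)/def2-SVP to ωB97X-D/def2-SVP//B3LYP-D3(BJ)/def2-SVP raises the barrier, counted from the reactant at its lowest located minimum, by 9.4 kcal/mol.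

Now the barriers themselves, in the same order of levels. The barrier in electronic energy above the reactant at its lowest located minimum in the gas phase, always with the saddle point and the minima on both sides as optimised at B3LYP-D3(BJ)/def2-SVP, comes to 40.0 kcal/mol at B3LYP-D3(BJ)/def2-SVP, 38.9 kcal/mol at B3LYP/6-31G(d) and 49.4 kcal/mol at ωB97X-D/def2-SVP. I keep each number tied to the name of its level.

That leaves the two ends of the step. Where do carbon dioxide and the diene, as separate molecules, lie against the reactant? The calculation has a 3.0 kcal/mol reaction energy in electronic energy between the separate, relaxed molecules of the two sides at B3LYP-D3(BJ)/def2-SVP in the gas phase. Next comes a -2.7 kcal/mol reaction energy in electronic energy between the separate, relaxed molecules of the two sides at B3LYP/6-31G(d)//B3LYP-D3(BJ)/def2-SVP in the gas phase. Last comes a 7.6 kcal/mol reaction energy in electronic energy between the separate, relaxed molecules of the two sides at ωB97X-D/def2-SVP//B3LYP-D3(BJ)/def2-SVP in the gas phase.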